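In `CC(=O)[C:1]#[N+:6][O-:8].CC[C:9](C)=[S:7]>>CC[C@:9]1(C)[O:8][N:6]=[C:1](C(C)=O)[S:7]1`, an acetyl group sits on C1, and its carbonyl carbon is the direct neighbour of that reacting atom. C1 is the carbon end of a nitrile oxide: it is triple-bonded to N6, which carries a formal positive charge, and N6 is singly bonded to O8, which carries a formal negative charge. The partner is a thioketone. Its thiocarbonyl carbon C9 bears a methyl group and an ethyl group, with the methylene of the ethyl group directly next to C9, and it is double-bonded to S7, a terminal sulfur atom. Two bonds form between the molecules: C1-S7 forms between the nitrile oxide carbon and the sulfur, and O8-C9 forms between the oxygen and the thiocarbonyl carbon. In the same step, C1-N6 drops to a double bond and S7-C9 drops to a single bond, and the formal charges on N6 and O8 disappear. The product carries a new ring of five atoms, in which C9, now a stereocentre, bears both S7 and O8 besides its methyl and ethyl groups, and C1 bears S7. For this reaction's class there is a card (the numbers of one class's reactions, counted together), made from 34 reactions that we computed ourselves; as drawn, each is a 1,3-dipolar cycloaddition of a nitrile oxide to a thiocarbonyl group; without exception they pair a nitrile oxide with a thioaldehyde whose thioformyl group stands on a saturated carbon or an aromatic ring, or a thioketone; each holds 11 to 21 non-hydrogen atoms in all. The setting: electronic energy, ωB97M-V/def2-TZVP//B3LYP-D3(BJ)/def2-SVP, the gas phase; a barrier is measured from the separated molecules. Eight of ten barriers of the card lie between 1.7 kcal/mol and 5.5 kcal/mol; the median is 3.5 kcal/mol. How far the median of the others carries as an estimate, the members show: left out in turn and given it, they are missed by 1.2 kcal/mol on the mean; for 79% of them it lies within two kcal/mol. Without this reaction in the count the card's median, its estimate, is 3.6 kcal/mol. This reaction's barrier from the calculation itself is 3.0 kcal/mol. This barrier lies inside the span in which eight of ten of the card's barriers lie. The estimate came out 0.6 kcal/mol too high, a miss smaller than the card's mean error of 1.2 kcal/mol. At the saddle point, C1-S7 measures 2.35 Å to 2.49 Å in eight of ten of the card's reactions, 2.43 Å by the card's estimate and 2.47 Å in the calculation; O8-C9 measures 2.34 Å to 2.57 Å in eight of ten of the card's reactions, 2.49 Å by the card's estimate and 2.35 Å in the calculation.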